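`C[Se@@:8](=[O:2])[C:1](C)(C)[CH2:6]CC(F)F>>C[Se:8][OH:2].C[C:1](C)=[CH:6]CC(F)F`

`C[Se@:8](=[O:2])[C:1](C)(C)[CH2:6]CC(F)(F)F>>C[Se:8][OH:2].C[C:1](C)=[CH:6]CC(F)(F)F`

The two reactions drawn here belong to one class: read from left to right, each is a selenoxide syn elimination.

In the difluoromethyl member and the trifluoromethyl member alike, the reacting atoms are the same. Each reactant is a selenoxide: the selenium atom Se8 carries a methyl group, a doubly bonded oxygen O2 and the tertiary carbon C1. C1 bears two methyl groups and is joined to the methylene carbon C6, which holds H6. The drawn step forms H6-O2 and breaks H6-C6 and C1-Se8, and C6-C1 rises to a double bond while Se8-O2 drops to a single bond.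

The two members differ at one place, the end of the chain. Beyond C6 lies one further methylene carbon, which carries a difluoromethyl group in the difluoromethyl member and a trifluoromethyl group in the trifluoromethyl member. This group stands on no atom that gains or loses a bond, but on a neighbour of one; a single methylene carbon separates it from C6.

Each reaction gives two products. One is common to both, a selenenic acid in which Se8 bears the methyl group and O2, with the former H6 now on O2. The other is an alkene with its double bond between C1 and C6: C1 keeps its two methyl groups, and C6 keeps the chain that ends in the changed group.

Gaps of 1.0 kcal/mol or less are left uncalled; the geometries come from B3LYP-D3(BJ)/def2-SVP for both levels; either member's barrier starts from the reactant at its lowest located minimum; electronic energy and the gas phase apply to every barrier here. For the difluoromethyl member the barrier at B3LYP-D3(BJ)/def2-SVP is 17.1 kcal/mol, for the trifluoromethyl member it is 17.3 kcal/mol: the two lie 0.2 kcal/mol apart, too close to call. At ωB97M-V/def2-TZVP one finds a barrier of 23.7 kcal/mol for the difluoromethyl member and of 25.1 kcal/mol for the trifluoromethyl member; the difluoromethyl member's is the lower by 1.4 kcal/mol. From B3LYP-D3(BJ)/def2-SVP to ωB97M-V/def2-TZVP the difluoromethyl member's barrier moves by +6.6 kcal/mol and the trifluoromethyl member's by +7.8 kcal/mol; taken as the trifluoromethyl member's barrier less the difluoromethyl member's, the gap is +0.2 kcal/mol at B3LYP-D3(BJ)/def2-SVP and +1.4 kcal/mol at ωB97M-V/def2-TZVP, a move of 1.2 kcal/mol. Taking the counted pairs of the class together, 76 pairs of 74 reactions, the median size of a barrier's move is 7.8 kcal/mol, that of a gap's move 0.9 kcal/mol; 1.8 kcal/mol or less is the move of eight gaps in ten; taken over the 50 pairs whose gap is called at B3LYP-D3(BJ)/def2-SVP: the same order at ωB97M-V/def2-TZVP in 39, the other order in none, too close to call in 11; this pair is one of those counted. With a further pair of the class in view, the estimate of the gap at ωB97M-V/def2-TZVP is the gap at B3LYP-D3(BJ)/def2-SVP, to within 1.8 kcal/mol in eight cases of ten; against a gap's 0.9 kcal/mol, a barrier's own median move is 7.8 kcal/mol: twice as much or more; these numbers leave aside how near either level comes to the truth. Here the gap moves by 1.2 kcal/mol, which is within the allowance of 1.8 kcal/mol; too close to call at B3LYP-D3(BJ)/def2-SVP, the pair's order is called at ωB97M-V/def2-TZVP: the difluoromethyl member has the lower barrier.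

How often such an estimate holds was counted on some computed cases of the class; for further cases it may hold less often.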